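Start from the groups in `C[N+:7](C)([CH2:9][CH3:4])[CH-:3]c1ccoc1>>[CH2:4]=[CH2:9].C[N:7](C)[CH2:3]c1ccoc1`. N7 bears a formal plus charge and four carbon substituents: two methyl groups, an ethyl group bound through C9, and C3. C3, right next to N7, bears a formal minus charge, one hydrogen and a furan ring, joined at a ring carbon that is not bonded to the oxygen. The molecule is neutral overall, with the two opposite charges on neighbouring atoms. C4 is the methyl end of the ethyl group and carries three hydrogens, H4 among them; C9, between C4 and N7, carries two. The step drawn here, read from left to right, is an alpha',beta elimination of a free ammonium ylide over five centres, the ylide carbon taking the beta hydrogen, giving an alkene and a tertiary amine. One molecule stands on the left and two on the right. H4-C3 forms and H4-C4 breaks. C9-N7 breaks, and C4-C9 rises to a double bond. New on the right is ethene, with C4 and C9 as its two methylene ends. In the amine, C3 now bears two hydrogens beside N7 and the ring, and N7 is a neutral nitrogen bearing C3 and its two methyl groups. Both formal charges are gone. The two barriers told here count from the reactant at its lowest located minimum; in this class one molecule passes through the saddle point; all at B3LYP-D3(BJ)/def2-SVP, geometries and harmonic frequencies too, as an ideal gas at 298.15 K and 1 atm. A Gibbs free energy of activation adds to the electronic barrier the changes in zero-point energy, thermal enthalpy and, times minus the temperature, entropy. This step's barrier is 7.4 kcal/mol in electronic energy and 4.3 kcal/mol in free energy: a correction of -3.1 kcal/mol. Counted over 35 of the class's steps, the correction has a median of -2.9 kcal/mol; the middle four fifths reach from -4.2 kcal/mol to -1.5 kcal/mol; the step told here lies inside that range. With only the electronic barrier of a further step in hand: take off 2.9 kcal/mol, keep 1.4 kcal/mol as margin; at least four of five counted steps lay inside. Here: 4.5 kcal/mol with the median correction, 4.3 kcal/mol by the calculation: 0.2 kcal/mol apart, inside the margin. With the geometries unchanged, a better level, ωB97M-V/def2-TZVP, gives this step an electronic barrier of 18.2 kcal/mol.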